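Which bonds have to be made and broken in `C[C:8](c1ccoc1)=[O+:3][BH3-:5]>>C[C@H:8](c1ccoc1)[O:3][BH2:5]`? H5-C8 forms and B5-H5 breaks, so H5 passes from boron to carbon in a single step. C8-O3 drops to a single bond.

The step drawn here, read from left to right, is a hydride shift from boron to carbon in the Lewis adduct of a borane and a carbonyl compound.

What is the starting molecule? It is `C[C:8](c1ccoc1)=[O+:3][BH3-:5]`. B5 holds three hydrogens, H5 among them, and its fourth bond goes to O3. As drawn, B5 carries a formal negative charge and O3 a formal positive charge. O3 is doubly bonded to C8, and C8 has three neighbours: O3, a methyl group and a carbon of a furan ring.

What else sits on the reacting atoms? The furan ring has five ring atoms, four carbons and one oxygen. C8 is attached to a ring carbon that has no direct bond to the ring oxygen. The methyl group is the other carbon group on C8. Apart from O3, B5 bears hydrogens alone, and O3 has B5 and C8 as its two neighbours, with no other group on it.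

What does the product look like? It is `C[C@H:8](c1ccoc1)[O:3][BH2:5]`. C8 now has four different neighbours: the former H5, O3, the methyl group and the furan ring. It is drawn with a defined configuration. O3 stands between C8 and B5, with a single bond drawn to each. B5 keeps two hydrogens, and the bond between B5 and O3 is drawn as a single line on both sides of the reaction. The product is drawn with no formal charges.

What stays as it was in the drawing? The methyl group, the furan ring and the two hydrogens that remain on B5 appear unchanged on both sides. The bonds that change all lie among four atoms: B5, O3, C8 and H5.

Counted from the minimum at the reactant end of the path, the energies are electronic, at B3LYP-D3(BJ)/def2-SVP in the gas phase; how far a bond has come is measured by the share made of its change in Wiberg bond order from end to end of the path. This step's barrier is 16.7 kcal/mol and its reaction energy -27.1 kcal/mol. The saddle point in numbers: H5-C8 1.97 Å (bond order 0.09) and B5-H5 1.25 Å (bond order 0.82).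

At the saddle point the two forming and breaking bonds have come 11% of their way on the mean; its class, 180 steps computed alike, has a median of 11%, with eight of ten from 4% to 14%: this step lies inside that span. Cut in two at their median reaction energy, -37.6 kcal/mol, these steps part so: the more downhill half has its saddle points at a median of 12%, the other half at 9%: 3 points apart, the more downhill half the further along, but step by step the tie is weak (a correlation of -0.23 between reaction energy and progress; short of -0.50): in this class the two halves do not part clearly; this step is of the less downhill half. Three classes, computed alike and ordered by their median reaction energies, each with that median and, behind it, the median of how far the bonds have come at its saddle points: this step's own class, 180 steps: -37.6 kcal/mol, 11%; 170 steps of the kind a loss of carbon dioxide from a beta-lactone ([2+2] cycloreversion to an alkene): -14.9 kcal/mol, 59%; 208 steps of the kind an ester pyrolysis (syn elimination of an acid from a carboxylic or carbonic ester): +8.8 kcal/mol, 53%. In this step's class the bonds have come within 7 points of the class's median in eight of ten or more of the steps: so much to allow for on a next step of the class.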